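Which bonds have to be made and which broken in `C/[CH:2]=[CH:7]\CC#N.Fc1c(F)c(F)c([C:9](=[O:4])[O:1][OH:10])c(F)c1F>>C[C@H:2]1[C@@H:7](CC#N)[O:10]1.Fc1c(F)c(F)c([C:9]([OH:4])=[O:1])c(F)c1F`? C2-O10 and C7-O10 have to form, closing the three-membered ring drawn in the product; H10-O4 has to form as well; O10-H10 and O10-O1 have to break. C2-C7 drops to a single bond. On the acid side, O1-C9 rises to a double bond and C9-O4 drops to a single bond. As drawn, from left to right, this step is an epoxidation of an alkene by a peracid (the Prilezhaev reaction).

What has to be known next? A careful reader asks where the geometries come from. The saddle point and the minima on both sides were optimised at B3LYP-D3(BJ)/def2-SVP, and every further level is a single point on those geometries. Two questions stay open: how high is the barrier at the geometry's own level, and how far does the number differ from one level to the next?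

Unless something else is named, an energy here is an electronic energy at B3LYP-D3(BJ)/def2-SVP in the gas phase, and a barrier is counted from the separated molecules. The calculation gives an 8.8 kcal/mol barrier at B3LYP-D3(BJ)/def2-SVP in the gas phase, in electronic energy, above the separated molecules. For the whole step it has a -51.8 kcal/mol reaction energy at B3LYP-D3(BJ)/def2-SVP in the gas phase, in electronic energy, between the separate, relaxed molecules of the two sides.

Can one number be taken alone? Test it first by keeping the functional and changing the basis set. That setting yields a 7.3 kcal/mol barrier at B3LYP-D3(BJ)/6-31G(d)//B3LYP-D3(BJ)/def2-SVP in the gas phase, in electronic energy, above the separated molecules. Across the step it has a -49.9 kcal/mol reaction energy at B3LYP-D3(BJ)/6-31G(d)//B3LYP-D3(BJ)/def2-SVP in the gas phase, in electronic energy, between the separate, relaxed molecules of the two sides. Going from B3LYP-D3(BJ)/def2-SVP to B3LYP-D3(BJ)/6-31G(d)//B3LYP-D3(BJ)/def2-SVP, in electronic energy in the gas phase, lowers the barrier, counted from the separated molecules, by 1.5 kcal/mol.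

What happens if the original basis set stays and the functional changes? The answer is a 12.4 kcal/mol barrier at PBE0-D3(BJ)/def2-SVP//B3LYP-D3(BJ)/def2-SVP in the gas phase, in electronic energy, above the separated molecules. The two sides of the step stand at a -56.9 kcal/mol reaction energy at PBE0-D3(BJ)/def2-SVP//B3LYP-D3(BJ)/def2-SVP in the gas phase, in electronic energy, between the separate, relaxed molecules of the two sides. Going from B3LYP-D3(BJ)/def2-SVP to PBE0-D3(BJ)/def2-SVP//B3LYP-D3(BJ)/def2-SVP, in electronic energy in the gas phase, raises the barrier, counted from the separated molecules, by 3.6 kcal/mol.

A third functional comes with two basis sets, and each needs its own check. The first setting brings a 21.7 kcal/mol barrier at M06-2X/6-31G(d)//B3LYP-D3(BJ)/def2-SVP in the gas phase, in electronic energy, above the separated molecules. Its figure for the step is a -57.6 kcal/mol reaction energy at M06-2X/6-31G(d)//B3LYP-D3(BJ)/def2-SVP in the gas phase, in electronic energy, between the separate, relaxed molecules of the two sides. Going from B3LYP-D3(BJ)/def2-SVP to M06-2X/6-31G(d)//B3LYP-D3(BJ)/def2-SVP, in electronic energy in the gas phase, raises the barrier, counted from the separated molecules, by 12.9 kcal/mol. The second setting brings a 20.9 kcal/mol barrier at M06-2X/6-311+G(d,p)//B3LYP-D3(BJ)/def2-SVP in the gas phase, in electronic energy, above the separated molecules. Its figure for the step is a -58.7 kcal/mol reaction energy at M06-2X/6-311+G(d,p)//B3LYP-D3(BJ)/def2-SVP in the gas phase, in electronic energy, between the separate, relaxed molecules of the two sides. Going from B3LYP-D3(BJ)/def2-SVP to M06-2X/6-311+G(d,p)//B3LYP-D3(BJ)/def2-SVP, in electronic energy in the gas phase, raises the barrier, counted from the separated molecules, by 12.1 kcal/mol.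

A fourth functional remains to be asked, on a basis set of its own. This one returns a 19.6 kcal/mol barrier at ωB97X-D/def2-TZVP//B3LYP-D3(BJ)/def2-SVP in the gas phase, in electronic energy, above the separated molecules. For the step it has a -54.5 kcal/mol reaction energy at ωB97X-D/def2-TZVP//B3LYP-D3(BJ)/def2-SVP in the gas phase, in electronic energy, between the separate, relaxed molecules of the two sides. Going from B3LYP-D3(BJ)/def2-SVP to ωB97X-D/def2-TZVP//B3LYP-D3(BJ)/def2-SVP, in electronic energy in the gas phase, raises the barrier, counted from the separated molecules, by 10.8 kcal/mol.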